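A: Here is the problem. The step is `N[C@:6]1(O)[C:5](=O)[CH2:7]1>>N/[C:6](O)=[CH:7]/[CH:5]=O`. How high is the barrier, and which of C7-H7 and C6-C5 is further along at the transition state?
A: On the convention, what follows is electronic energy at B3LYP-D3/TZVP in the gas phase wherever nothing else is named, with each barrier counted from the reactant as the data set optimised it on its own.
The RGD1 data set reports no path followed from this saddle point at a DFT level; it assigned the saddle point to this reaction with a trained classifier; the energies, at B3LYP-D3/TZVP, are the set's own, and the bond orders and charges are ours, at B3LYP-D3(BJ)/def2-SVP on the set's geometries.
The data set lists this step in the opposite direction: the side told here as the reactant is the one that it lists as the product, and the barrier told here is counted from the data set's own energies of the saddle point and of that side.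

B: Read the structures for me.

A: The reactant `N[C@@:6]1(O)[CH2:7][C:5]1=O` is a ring of three carbons: C6, C5 and C7. C6 bears the amino group and the hydroxyl group. C5 is the carbonyl carbon. C7 is a methylene carbon, and H7 is one of its hydrogens. The product `N/[C:6](O)=[CH:7]/[CH:5]=O` is an open chain in which C5 is an aldehyde carbon that holds the former H7.

B: Which bonds change, then?

A: Between the two drawings C6-C5 breaks, so the ring is open in the product. C7-H7 breaks and C5-H7 forms, so the hydrogen sits on the neighbouring carbon in the product. C6-C7 rises to a double bond.

B: C7 and C5 are bonded to each other throughout. What shape does that give the reacting atoms at the saddle point?

A: H7, C7, C6 and C5 make a ring of four atoms, with H7 placed between C7 and C5.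

B: Where does H7 stand between its two carbons, and how wide is the ring bond?

A: The geometry from the calculation shows C7-H7 at 1.52 Å and C6-C5 at 1.74 Å and C5-H7 at 1.28 Å at the transition state.

B: Distances to hydrogen and distances between carbons are different scales. What measure compares them?

A: Bond orders, where the charges are IAO charges and the bond orders are of Wiberg's kind, in the IAO basis, at B3LYP-D3(BJ)/def2-SVP on the data set's geometries. The calculation gives C7-H7 with a bond order of 0.35 at the transition state and C6-C5 with a bond order of 0.57.

B: Those are absolute values. What share of its own change has each made?

A: As shares, C7-H7 has made 62% of its change in bond order, and C6-C5 has made 38% of its change in bond order. The comparison that was asked for: at the transition state, C6-C5 is less advanced than C7-H7.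

B: And the new bond to H7?

A: For that bond, C5-H7 has made 52% of its change in bond order at the transition state.

B: Does C6-C7 show its double bond at the saddle point?

A: The calculation gives C6-C7 with a bond order of 1.05.

B: Where does the saddle point sit overall between the two sides?

A: By the mean of the shares, on average the three forming and breaking bonds stand at 51% of their change in bond order; this is a central transition state.

B: Now the main question. How high is the climb?

A: The calculation gives a barrier of 70.1 kcal/mol in electronic energy at B3LYP-D3/TZVP in the gas phase (above the reactant as the data set optimised it on its own).

B: What does opening the ring return?

A: The calculation gives a reaction energy in electronic energy at B3LYP-D3/TZVP in the gas phase (between the molecules of the two sides, each as the data set optimised it on its own) that comes to -35.5 kcal/mol.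

B: And the way back?

A: For the back reaction the calculation gives a reverse barrier of 105.6 kcal/mol in electronic energy at B3LYP-D3/TZVP in the gas phase (above the product as the data set optimised it on its own).

In short: a barrier of 70.1 kcal/mol in electronic energy at B3LYP-D3/TZVP in the gas phase (above the reactant as the data set optimised it on its own); C7-H7 further along than C6-C5 at the transition state.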